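`CC(C)/[CH:7]=[N+:2](/C)[CH2-:4].C[C:3]#[C:5]Br`

Start with the ring of five reacting atoms, N2, C4, C3, C5 and C7, in which the bonds change: `CC(C)/[CH:7]=[N+:2](/C)[CH2-:4].C[C:3]#[C:5]Br>>CC(C)[C@H:7]1[N:2](C)[CH2:4][C:3](C)=[C:5]1Br`. As drawn, from left to right, this step is a 1,3-dipolar cycloaddition of an azomethine ylide to an alkyne. Partner A is `[CH2-:4]/[N+:2](C)=[CH:7]\C(C)C`, which bears N2, C4 and C7, and partner B is `C[C:3]#[C:5]Br`, which bears C3 and C5.

Read the drawing with me. C7 carries an isopropyl group and a hydrogen, N2 carries a methyl group, and C4 is a methylene end. On the other side, C3 carries a methyl group and C5 a bromine. What has to change? Two bonds form, C7-C5 and C4-C3. C7-N2 drops to a single bond, and the triple bond C5-C3 becomes the double bond of the new ring. That leaves you two questions. How far have the new bonds come at the saddle point, and which of them has come further?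

Take the geometry. The optimised saddle point has lengths of 2.56 Å for C7-C5 and 2.66 Å for C4-C3 at the transition state, and you can set these beside C7-C5 measuring 1.52 Å at the product end of the path and C4-C3 measuring 1.52 Å. The bond orders are of Wiberg's kind, in the IAO basis and the charges are IAO charges, at B3LYP-D3(BJ)/def2-SVP. On that count you find C7-C5 with a bond order of 0.17 at the transition state and C4-C3 with a bond order of 0.16. Here the two forming bonds have made 16% of their change in bond order on average. C7-C5 and C4-C3 are about equally far along at the transition state, and this is an early transition state. How does the path run? The path runs in one stage, with a single imaginary frequency of 224i cm-1.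

Which pair of frontier orbitals lies closer? Compare the two directions: the gap from the HOMO of partner B to the LUMO of partner A at B3LYP-D3(BJ)/def2-SVP, 7.0 eV, is larger than the gap from the HOMO of partner A to the LUMO of partner B at B3LYP-D3(BJ)/def2-SVP, 4.4 eV. And what does it cost to bend each partner into shape? The electronic distortion energy of partner B at B3LYP-D3(BJ)/def2-SVP in the gas phase, 8.6 kcal/mol, is larger than that of partner A, 3.8 kcal/mol.

Now the energies. What follows is electronic energy at ωB97M-V/def2-TZVP on geometries from B3LYP-D3(BJ)/def2-SVP in the gas phase, with each barrier counted from the complex of the two partners, wherever nothing else is named. How high is the climb? The calculation gives a barrier that comes to 6.3 kcal/mol in electronic energy above the complex of the two partners at ωB97M-V/def2-TZVP//B3LYP-D3(BJ)/def2-SVP in the gas phase. And where does the step end? It ends with a -85.9 kcal/mol reaction energy in electronic energy between the minima at the two ends of the path at ωB97M-V/def2-TZVP//B3LYP-D3(BJ)/def2-SVP in the gas phase.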